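Let us put the step on the board and read it slowly: `C[C:8]1(C)[O:4][CH:2]=[C:7]1c1ccc(Cl)cc1>>C[C:8](C)=[C:7](c1ccc(Cl)cc1)[CH:2]=[O:4]`. O4-C8 breaks, and that is the one bond drawn as lost. No new bond joins two atoms that were apart in the reactant. The remaining changes are in the bonds that stay: O4-C2 rises to a double bond, C7-C8 rises to a double bond, and C2-C7 drops to a single bond.

Now the substituents. The reactant holds a four-membered ring. The two methyl groups stand on C8, and the para-chlorophenyl group stands on C7. In the product, C8 still carries both methyl groups and C7 still carries the aryl ring. O4 stays on C2, which is now the carbon of an aldehyde group attached to C7. No atom leaves and none joins, so the two structures are isomers.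

As drawn, from left to right, this step is a four-electron ring opening of a 2H-oxete.

So we have two minima and one saddle point between them, and we can ask two things. How high is that saddle point? And when one of us says "the barrier", which of several possible numbers is meant? We fix our convention now: read every energy as electronic energy at ωB97M-V/def2-TZVP on geometries from B3LYP-D3(BJ)/def2-SVP in the gas phase unless the sentence names something else, and every barrier as measured from the reactant at its lowest located minimum. On that footing, the ring opening has a barrier in electronic energy above the reactant at its lowest located minimum at ωB97M-V/def2-TZVP//B3LYP-D3(BJ)/def2-SVP in the gas phase that comes to 28.2 kcal/mol.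

Next we keep the structures exactly as they are and vary the method applied to them. Level after level on the same structures (the saddle point and the minima on both sides, from B3LYP-D3(BJ)/def2-SVP), the barrier in electronic energy above the reactant at its lowest located minimum in the gas phase reads 24.5 kcal/mol at B3LYP-D3(BJ)/def2-SVP, 22.7 kcal/mol at B3LYP-D3(BJ)/def2-TZVP, 30.4 kcal/mol at M06-2X/6-311+G(d,p), 30.7 kcal/mol at M06-2X/def2-TZVP and 28.2 kcal/mol at ωB97M-V/def2-TZVP.

Let us write each shift against the level that supplied the geometries. We begin inside one functional, with a new basis: going from B3LYP-D3(BJ)/def2-SVP to B3LYP-D3(BJ)/def2-TZVP//B3LYP-D3(BJ)/def2-SVP, in electronic energy in the gas phase, lowers the barrier, counted from the reactant at its lowest located minimum, by 1.8 kcal/mol. Then we change the functional and the basis at once: going from B3LYP-D3(BJ)/def2-SVP to M06-2X/6-311+G(d,p)//B3LYP-D3(BJ)/def2-SVP, in electronic energy in the gas phase, raises the barrier, counted from the reactant at its lowest located minimum, by 5.9 kcal/mol. With the other basis, going from B3LYP-D3(BJ)/def2-SVP to M06-2X/def2-TZVP//B3LYP-D3(BJ)/def2-SVP, in electronic energy in the gas phase, raises the barrier, counted from the reactant at its lowest located minimum, by 6.2 kcal/mol.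

Where does the step lead, with the ring open and the aldehyde group in place? The ring opening shows a reaction energy of -19.0 kcal/mol in electronic energy between the minima at the two ends of the path at B3LYP-D3(BJ)/def2-SVP in the gas phase. The same step has a reaction energy of -16.6 kcal/mol in electronic energy between the minima at the two ends of the path at ωB97M-V/def2-TZVP//B3LYP-D3(BJ)/def2-SVP in the gas phase.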